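The step is drawn as `[CH:2]#[N+:8][NH-:7].Clc1cccc(C[C:9]#[CH:6])c1>>Clc1cccc(C[c:9]2[cH:2][n:8][nH:7][cH:6]2)c1`. In the three-atom reactant, C2 carries one hydrogen and a triple bond to N8, which bears the positive formal charge, while N7 carries one hydrogen and the negative formal charge. In the other reactant, C6 is the terminal alkyne carbon with its hydrogen, and C9 carries a methylene group that links it to a benzene ring with a chlorine atom. Two new bonds must form, C2-C9 and N7-C6. The product holds a five-membered ring in which C9 lies between C2 and C6 and keeps the methylene group. As drawn, from left to right, this step is a 1,3-dipolar cycloaddition of a nitrile imine to an alkyne.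

The forecaster reasoned that a nitrile imine should be highly reactive toward an alkyne, and it expected a low saddle point. The forecaster argued that the benzyl group should polarise the triple bond only weakly. The forecaster judged the pairing of C2 with the substituted carbon C9 to be the less favoured one, and it expected this to add to the barrier. The forecaster pictured a high-energy dipole and a triple bond turning into a ring with two new sigma bonds, and it expected a strongly exothermic step.

The setting, unless another is named: electronic energy, ωB97M-V/def2-TZVP//B3LYP-D3(BJ)/def2-SVP, the gas phase, with a barrier measured from the separated molecules. For the saddle point of this step, the calculation gives a barrier of 8.6 kcal/mol at ωB97M-V/def2-TZVP//B3LYP-D3(BJ)/def2-SVP in the gas phase, in electronic energy, above the separated molecules. On that height, the blind forecast of 12.0 kcal/mol for the barrier in electronic energy above the separated molecules at ωB97M-V/def2-TZVP//B3LYP-D3(BJ)/def2-SVP in the gas phase was 3.4 kcal/mol too high.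

The choice of functional comes next: one set of structures, the saddle point and the minima on both sides as optimised at B3LYP-D3(BJ)/def2-SVP, gives a barrier in electronic energy above the separated molecules in the gas phase of 5.7 kcal/mol at B3LYP-D3(BJ)/def2-SVP, 10.1 kcal/mol at M06-2X/def2-TZVP, 10.7 kcal/mol at ωB97X-D/def2-TZVP and 8.6 kcal/mol at ωB97M-V/def2-TZVP. Two shifts belong beside this series. Going from B3LYP-D3(BJ)/def2-SVP to M06-2X/def2-TZVP//B3LYP-D3(BJ)/def2-SVP, in electronic energy in the gas phase, raises the barrier, counted from the separated molecules, by 4.4 kcal/mol. In the same way, going from B3LYP-D3(BJ)/def2-SVP to ωB97X-D/def2-TZVP//B3LYP-D3(BJ)/def2-SVP, in electronic energy in the gas phase, raises the barrier, counted from the separated molecules, by 5.0 kcal/mol.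

The path ends with a -105.3 kcal/mol reaction energy at ωB97M-V/def2-TZVP//B3LYP-D3(BJ)/def2-SVP in the gas phase, in electronic energy, between the minima at the two ends of the path. The geometry's own level gives a -103.2 kcal/mol reaction energy at B3LYP-D3(BJ)/def2-SVP in the gas phase, in electronic energy, between the minima at the two ends of the path. The step also has a -110.1 kcal/mol reaction energy at ωB97M-V/def2-TZVP//B3LYP-D3(BJ)/def2-SVP in the gas phase, in electronic energy, between the separate, relaxed molecules of the two sides. The blind forecast of -78.0 kcal/mol for the reaction energy in electronic energy between the separate, relaxed molecules of the two sides at ωB97M-V/def2-TZVP//B3LYP-D3(BJ)/def2-SVP in the gas phase was 32.1 kcal/mol too high.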